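Read the reactant `C[C:5](C[N:8](O)[C:4](N)=O)=[O:3]` from the ketone end. C5 is a carbonyl carbon that carries a methyl group, the oxygen O3 and a methylene group. That methylene group leads on to N8. N8 bears a hydroxy group and the carbamoyl carbon C4, and C4 in turn carries an amino group and its own carbonyl oxygen.

What has to happen to reach `C[C@:5]1([O:3][C:4](N)=O)C[N:8]1O`? N8-C5 forms and closes a three-membered ring made of C5, the methylene carbon and N8. C4-O3 forms, N8-C4 breaks, and C5-O3 drops to a single bond. The carbamoyl group thus moves from nitrogen to oxygen. The reacting atoms N8, C5, O3 and C4 make up a ring of four atoms at the transition state.

Which of these changes would come first? The forecaster reasoned that O3 could reach C4 with ease along the chain that joins them. It therefore expected C4-O3 to change before N8-C4. The forecaster pictured C4 becoming tetrahedral, and it expected N8 to let go of C4 only then. The forecaster thought that the path would run in two stages, with the ring closure belonging to the second.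

How high, and where on the path? The forecaster judged that the product should lie well above the reactant, since a small ring is made and an amide-type bond is given up. From this it expected a late transition state. The forecaster also argued that charge separation would find no support from a surrounding medium, and it guessed the height of the barrier from that.

Two conventions are needed to follow the path. On the energies, what follows is electronic energy at B3LYP-D3(BJ)/def2-SVP in the gas phase wherever nothing else is named, with each barrier counted from the minimum at the reactant end of the path. On the bonds, by bond order is meant the Wiberg bond order in the IAO basis, by charge the IAO charge.

The place to look at is the top of the climb, where the four-atom ring is set up and all three bonds can be inspected side by side: 55% into the stretch of the path in which the bonds change, the electronic energy at B3LYP-D3(BJ)/def2-SVP in the gas phase stands at 64.2 kcal/mol above the minimum at the reactant end of the path; N8-C5 is 1.50 Å long (bond order 0.79), C4-O3 is 1.84 Å long (0.42), N8-C4 is 1.63 Å long (0.65). As for the saddle point, the transition state lies at 55% of the stretch of the path in which the bonds change.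

How high is that top? For the climb the geometry's own level yields a barrier of 64.2 kcal/mol in electronic energy above the minimum at the reactant end of the path at B3LYP-D3(BJ)/def2-SVP in the gas phase. The second level, applied to the same geometries, has a barrier of 60.6 kcal/mol in electronic energy above the minimum at the reactant end of the path at ωB97M-V/def2-TZVP//B3LYP-D3(BJ)/def2-SVP in the gas phase. As to the height, the blind forecast of 44.0 kcal/mol for the barrier in electronic energy above the minimum at the reactant end of the path at B3LYP-D3(BJ)/def2-SVP in the gas phase lies 20.2 kcal/mol under the calculated value.

Do the bonds change one after the other? The bond that closes the small ring is the one to set against the others. Along the path C4-O3 lags behind N8-C5. Likewise, along the path N8-C4 lags behind N8-C5. The forecaster's guess that the ring closure would come second therefore does not hold. That leaves the pair of bonds at C4, the one to O3 and the one to N8. The blind forecast that C4-O3 would change before N8-C4 along the path stays open: the calculation does not settle it.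

Now the position of the saddle point among the bond changes. The forecast that the transition state would be late does not hold: judged by how far the bond changes have come, the transition state is central.

What remains is the far end of the stretch, where the carbamoyl group is to be looked for on O3 and the three-membered ring at N8 and C5: 100% into the stretch of the path in which the bonds change, the electronic energy at B3LYP-D3(BJ)/def2-SVP in the gas phase stands at 46.5 kcal/mol above the minimum at the reactant end of the path; N8-C5 is 1.41 Å long (bond order 0.97), C4-O3 is 1.42 Å long (0.89), N8-C4 is 2.16 Å long (0.09).

On the number of stages between the two ends, the blind forecast that the path would run in two stages does not hold: the path has a single stage.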